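`c1coc([CH2:6][OH:1])n1.C[CH:4]=[O:7]>>c1coc([CH:6]=[O:1])n1.C[CH2:4][OH:7]`

`Brc1ccc([CH2:6][OH:1])cc1.C[CH:4]=[O:7]>>Brc1ccc([CH:6]=[O:1])cc1.C[CH2:4][OH:7]`

The two reactions shown share their class: either one, taken from left to right as drawn, is an uncatalysed transfer of two hydrogens from an alcohol to a carbonyl group.

One group is all that separates these two reactions: the oxazol-2-yl member has an oxazol-2-yl ring on C6, and the 4-bromophenyl member has a 4-bromophenyl ring there. The left-hand side of the oxazol-2-yl member holds the alcohol `[OH:1][CH2:6]c1ncco1` and acetaldehyde `C[CH:4]=[O:7]`; its right-hand side holds the aldehyde `[O:1]=[CH:6]c1ncco1` and ethanol `C[CH2:4][OH:7]`. The 4-bromophenyl member has the alcohol bearing its own ring and acetaldehyde on the left-hand side, and the aldehyde bearing that ring and ethanol on the right-hand side. For both members, the right-hand side has two new bonds, H6-C4 and H1-O7, and two bonds of the left-hand side are gone, H6-C6 and O1-H1. C6-O1 rises to a double bond, and C4-O7 drops to a single bond. On both sides of each reaction, the changed group is bonded directly to C6, an atom whose bonds change. The oxazol-2-yl ring has five atoms and the 4-bromophenyl ring six. In the oxazol-2-yl group, the ring carbon bonded to C6 stands between the ring oxygen and the ring nitrogen, and each of these two lies two bonds from C6. In the 4-bromophenyl group, the bromine sits further off, on the ring carbon opposite the one bonded to C6.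

Either member's reaction energy is a difference between the separate, relaxed molecules of the two sides: right-hand side less left-hand side; two reaction energies within 1.0 kcal/mol of each other are too close to call; otherwise the more negative one is named as the lower; the same structures, optimised at B3LYP-D3(BJ)/def2-SVP, are used for both kinds of energy, and the harmonic frequencies come from that level; the reaction energies compared come from the single level B3LYP-D3(BJ)/def2-SVP, for the gas phase; the zero-point-corrected energy of a molecule is its electronic energy together with what its harmonic vibrations hold at absolute zero. In electronic energy the reaction energy of the oxazol-2-yl member is 2.0 kcal/mol and that of the 4-bromophenyl member -3.2 kcal/mol, so that the 4-bromophenyl member lies 5.2 kcal/mol lower. The reaction energies in the zero-point-corrected energy are 2.9 kcal/mol (the oxazol-2-yl member) and -2.5 kcal/mol (the 4-bromophenyl member); the difference comes to 5.4 kcal/mol, and the lower value belongs to the 4-bromophenyl member. The difference, the 4-bromophenyl member's reaction energy less the oxazol-2-yl member's, is itself a reaction energy: that of a formal exchange, the 4-bromophenyl member's reaction run forwards and the oxazol-2-yl member's run backwards. From electronic energy to the zero-point-corrected energy, +0.9 kcal/mol is the shift of the oxazol-2-yl member's reaction energy and +0.7 kcal/mol that of the 4-bromophenyl member's: the difference goes from -5.2 kcal/mol to -5.4 kcal/mol, a change of 0.2 kcal/mol. From 215 reactions of this class 242 pairs were formed and counted: this change of the kind of energy shifts a reaction energy by 0.3 kcal/mol and the difference within a pair by 0.2 kcal/mol, median sizes; in eight pairs out of ten the difference changes by at most 0.4 kcal/mol; a lower member can be named in electronic energy in 153 pairs: in the zero-point-corrected energy the same member is lower in 145, the other in none, and the call is too close in 8; this pair is part of that count. On a further pair from this class, the difference in electronic energy is kept as the estimate in the zero-point-corrected energy, with 0.4 kcal/mol either way covering eight cases out of ten; in 145 of the 153 ranked pairs the lower member stays the same; for a single reaction energy the median shift is 0.3 kcal/mol, above the difference's 0.2 kcal/mol yet under two times that; what is measured is the change of the kind of energy, not the error of the harmonic treatment. For this pair the rule is off by 0.2 kcal/mol, a miss within the 0.4 kcal/mol that covers eight pairs in ten; the 4-bromophenyl member stays the lower member, in electronic energy and in the zero-point-corrected energy.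

How often such an estimate holds was counted on some computed cases of the class; for further cases it may hold less often.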